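`CC[C:3]1=[CH:8][CH2:6][CH:11]=[C:2](C)[CH2:5]1>>CC[c:3]1[cH:8][cH:6][cH:11][c:2](C)[cH:5]1.[H][H]`

`COC(=O)O[C:3]1=[CH:8][CH2:6][CH:11]=[C:2](C)[CH2:5]1>>COC(=O)O[c:3]1[cH:8][cH:6][cH:11][c:2](C)[cH:5]1.[H][H]`

As drawn, from left to right, either reaction is a loss of dihydrogen from a cyclohexa-1,4-diene to an arene.

Both reactions share a six-membered carbon ring with a methyl group on C2 and two ring methylene carbons, C5 and C6. C5 stands between C2 and C3, and C6 stands between C8 and C11. In both reactions the bonds H6-C6 and C5-H5 break and the new bond H6-H5 forms. The ring bonds C6-C8, C6-C11, C3-C5 and C5-C2 are drawn single in the diene and gain double-bond character, while C8-C3 and C2-C11 are drawn double there and become ring bonds of the arene. The one group that is changed stands on C3. In the ethyl member this atom carries an ethyl group, bonded through carbon; in the methoxycarbonyloxy member it carries a methoxycarbonyloxy group, bonded through oxygen. C3 bears no hydrogen that is removed, and it is directly bonded to C5, one of the two carbons that give up a hydrogen. C8 separates it from C6, the other such carbon. The arene of each member keeps its changed group on C3 and the methyl group on C2. The other product of both reactions is dihydrogen.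

Both kinds of energy are computed on one set of geometries, optimised at B3LYP-D3(BJ)/def2-SVP, with the harmonic frequencies from there; a barrier means, for both members, the height above the reactant at its lowest located minimum; the numbers compared are barriers at B3LYP-D3(BJ)/def2-SVP in the gas phase; gaps of 1.0 kcal/mol or less are left uncalled; the zero-point-corrected energy is the electronic energy plus the zero-point energy of the harmonic vibrations.

For the ethyl member the barrier in electronic energy is 46.8 kcal/mol, for the methoxycarbonyloxy member it is 49.2 kcal/mol; the gap is 2.4 kcal/mol, and the lower barrier is the ethyl member's.

In the zero-point-corrected energy the calculation gives 42.2 kcal/mol for the ethyl member and 44.5 kcal/mol for the methoxycarbonyloxy member: the ethyl member has the lower barrier, by 2.3 kcal/mol.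

The ethyl member's barrier moves by -4.6 kcal/mol from electronic energy to the zero-point-corrected energy, the methoxycarbonyloxy member's by -4.7 kcal/mol: the gap (the methoxycarbonyloxy member's barrier less the ethyl member's) goes from +2.4 kcal/mol to +2.3 kcal/mol and so moves by 0.1 kcal/mol.

For the 107 pairs counted in this class, which 71 reactions make up, the sizes of the moves have these medians: 4.7 kcal/mol for a barrier, 0.1 kcal/mol for a gap; for eight of ten gaps the move is 0.2 kcal/mol or less; the order that is called in electronic energy, in 45 pairs, stands in the zero-point-corrected energy in 44, is turned round in none and is too close to call in 1; this pair is among those counted.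

As for a further pair of this class, the gap in electronic energy carries over to the zero-point-corrected energy as it is, within 0.2 kcal/mol in eight cases of ten; a barrier by itself moves by 4.7 kcal/mol in the median, at least twice as far as a gap (0.1 kcal/mol); how true the harmonic treatment is lies outside these numbers.

This pair's own move of the gap, 0.1 kcal/mol, lies within the 0.2 kcal/mol that covers eight cases of ten; the ethyl member has the lower barrier in electronic energy and in the zero-point-corrected energy alike: the order holds.

How often such an estimate holds was counted on some computed cases of the class; for further cases it may hold less often.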